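Which groups sit at the reacting atoms of `CC[C:4](=[CH2:3])[CH2:9][S@+:1](C)[CH2-:6]>>CC[C:4]([CH2:3][CH2:6][S:1]C)=[CH2:9]`? C4 carries an ethyl group, and S1 carries a methyl group.

As drawn, from left to right, this step is a [2,3]-sigmatropic rearrangement of an allylic sulfonium or ammonium ylide.

What does the reactant hold at these atoms? C4 is a carbon of the double bond: it is joined to the methylene end C3 by that double bond, and by single bonds to the ethyl group and to the methylene carbon C9. C9 links C4 to S1. S1 bears the formal positive charge and three carbon substituents: C9, the methyl group and C6. C6 is a methylene carbon with the formal negative charge. The two charges stand on neighbouring atoms, so the molecule as a whole is neutral.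

Which bonds change? The methylene end C3 and the charged carbon C6 are joined: the new bond C3-C6 forms. C9-S1 breaks. C4-C9 rises to a double bond, and C3-C4 drops to a single bond. S1-C6 is drawn as a single bond on both sides. One bond thus forms and one breaks in the same step. Neither side as drawn holds a ring. At the saddle point the reacting atoms S1, C9, C4, C3 and C6 form a ring of five atoms.

What is new in the product? C3 and C6 are now two linked methylene carbons in a chain from C4 to S1. C4 bears the ethyl group, C3 and a double bond to C9, which is now a methylene end. S1 bears C6 and the methyl group, and neither S1 nor C6 carries a formal charge.

The geometries come from B3LYP-D3(BJ)/def2-SVP; the barriers, electronic energies in the gas phase, count from the reactant at its lowest located minimum.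

At B3LYP/def2-SVP this step's barrier is 2.8 kcal/mol, at B3LYP-D3(BJ)/def2-SVP 2.2 kcal/mol: a move by -0.6 kcal/mol.

That move has a median of -0.6 kcal/mol in its class (31 steps computed alike) and runs from -1.5 kcal/mol to +0.1 kcal/mol in eight of ten: this step lies inside that span.

The barrier at B3LYP/def2-SVP with the class's median added came within 0.9 kcal/mol of the barrier at B3LYP-D3(BJ)/def2-SVP in eight of ten or more of these steps: allow for as much on a next step of the class.

For this step the sum is 2.2 kcal/mol and the barrier at B3LYP-D3(BJ)/def2-SVP 2.2 kcal/mol: 0.0 kcal/mol apart, within the allowance; with nothing added the two barriers lie 0.6 kcal/mol apart; this step is itself among the 31 steps counted.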